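`[CH:3]#[N+:4][O-:2].COC(=O)[C:5]#[C:1]C(F)(F)F`

Which bonds change when this nitrile oxide meets this alkyne, and what reaction energy does the step come to?

Start from the ring of five atoms in which the bonds change, C3, N4, O2, C1 and C5, and read them off the reaction as drawn: `[CH:3]#[N+:4][O-:2].COC(=O)[C:5]#[C:1]C(F)(F)F>>COC(=O)[c:5]1[cH:3][n:4][o:2][c:1]1C(F)(F)F`. As drawn, from left to right, this step is a 1,3-dipolar cycloaddition of a nitrile oxide to an alkyne. On the left stand two molecules. The nitrile oxide `[CH:3]#[N+:4][O-:2]` is a chain of three heavy atoms: C3 carries a hydrogen and a triple bond to N4, and the formal charges are plus on N4 and minus on O2. The alkyne `COC(=O)[C:5]#[C:1]C(F)(F)F` has its triple bond between C5 and C1; C5 carries a methyl ester group and C1 a trifluoromethyl group. On the right stands one molecule, `COC(=O)[c:5]1[cH:3][n:4][o:2][c:1]1C(F)(F)F`, a five-membered ring with no formal charges. The two ends of the nitrile oxide, C3 and O2, are the atoms that meet the alkyne; N4 takes no new bond. Two bonds are new on the right: C3-C5 forms between the hydrogen-bearing carbon of the nitrile oxide and the ester-bearing carbon of the alkyne, and O2-C1 forms between the oxygen and the carbon bearing the trifluoromethyl group. C3-N4 and C5-C1, triple on the left, are double bonds of the ring on the right. The drawing marks no bond as breaking.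

For both reaction energies the reactant side's energy is taken off the product side's: a difference between the separate, relaxed molecules of the two sides; geometries, harmonic frequencies and energies are all computed at B3LYP-D3(BJ)/def2-SVP in the gas phase; throughout this class two molecules become one. This step's reaction energy is -86.8 kcal/mol in electronic energy and -81.4 kcal/mol with zero-point energy: a correction of +5.4 kcal/mol. Zero-point energy is what vibrations hold even at absolute zero; one molecule made from two has more vibrations than the two had together. Class aside, over 22,029 computed steps in which two molecules become one, none larger than 28 non-hydrogen atoms, the median correction is +4.5 kcal/mol, four in five from +3.4 kcal/mol to +5.6 kcal/mol; without a class to go by, the estimate is the electronic reaction energy plus 4.5 kcal/mol, give or take 1.1 kcal/mol. That margin comes from the classes counted, most of them cycloadditions, and holds less often outside them. In this one class 231 steps are counted: median correction +4.7 kcal/mol, four fifths of them between +3.9 kcal/mol and +5.1 kcal/mol; this step's own correction lies over that range. For a further step of the class: add 4.7 kcal/mol to its electronic reaction energy to obtain the one with zero-point energy; margin 0.8 kcal/mol, as far as that range reaches from the median; it is the correction's spread that the margin measures: how accurate the reaction energy is at this level is another matter. Here the rule by the count of molecules yields -82.3 kcal/mol and the calculation -81.4 kcal/mol: a gap of 0.9 kcal/mol, inside that rule's margin of 1.1 kcal/mol. With the class's median instead, -86.8 kcal/mol plus 4.7 kcal/mol makes -82.1 kcal/mol, 0.7 kcal/mol away from the computed -81.4 kcal/mol, inside the class's margin of 0.8 kcal/mol; the nearer estimate is the class's; a step beyond the end of the class's range that lies nearer the median can still lie inside the class's margin, which is that range's longer side.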